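`CC(=O)N(C)[C:9]1=[CH:4][CH2:8][O:5][S@:3](=O)[CH2:2]1>>CC(=O)N(C)[C:9]([CH:4]=[CH2:8])=[CH2:2].O=[S:3]=[O:5]`

`O=[S@@:3]1[CH2:2][CH:9]=[CH:4][CH2:8][O:5]1>>O=[S:3]=[O:5].[CH2:2]=[CH:9][CH:4]=[CH2:8]`

The two reactions shown share their class: either one, taken from left to right as drawn, is a retro-hetero-Diels-Alder loss of sulfur dioxide from a sultine to a diene.

The single change between the two structures is the group on C9: an acetyl(methyl)amino group in the acetyl(methyl)amino member, a hydrogen atom in the hydrogen member. On the left-hand side of each reaction stands one molecule, a ring of six atoms running from S3 through C2, C9, C4 and C8 to O5 and back to S3, with a double bond between C9 and C4 and a further oxygen on S3. On the right-hand side stand two molecules: the open-chain diene built from C2, C9, C4 and C8, and sulfur dioxide, which holds S3 and O5. The same bonds change in both members. Two bonds break, C2-S3 and C8-O5, and the ring is gone. C2-C9 rises to a double bond, as do C4-C8 and O5-S3, and C9-C4 drops to a single bond. The changed group sits directly on C9, an atom whose bonds change, on both sides. C9 lies between C2 and C4 in the ring and in the diene alike, and it is next to C2, one end of the broken C2-S3.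

One definition serves both members: right-hand side less left-hand side, taken between the separate, relaxed molecules of the two sides; only the level changes; the reaction energies stay electronic and in the gas phase; lower means further towards the negative; at 1.0 kcal/mol or less apart, two reaction energies are too close to call; the four numbers rest on the structures optimised at B3LYP-D3(BJ)/def2-SVP.

The acetyl(methyl)amino member's reaction energy at B3LYP-D3(BJ)/def2-SVP amounts to 11.2 kcal/mol, the hydrogen member's to 14.4 kcal/mol: a difference of 3.2 kcal/mol, and the acetyl(methyl)amino member lies lower.

Taken at ωB97M-V/def2-TZVP, the reaction energy is 5.6 kcal/mol in the acetyl(methyl)amino member's case and 8.8 kcal/mol in the hydrogen member's: the acetyl(methyl)amino member is lower in reaction energy by 3.2 kcal/mol.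

Subtracting the acetyl(methyl)amino member's reaction energy from the hydrogen member's gives the energy of a formal exchange: the hydrogen member's reaction forwards, the acetyl(methyl)amino member's backwards.

Putting ωB97M-V/def2-TZVP in place of B3LYP-D3(BJ)/def2-SVP shifts the acetyl(methyl)amino member's reaction energy by -5.6 kcal/mol and the hydrogen member's by -5.6 kcal/mol; the difference is +3.2 kcal/mol both times: unchanged to the tenth.

In this class, where 306 pairs of 266 reactions are counted, by size, reaction energies shift by 5.8 kcal/mol in the median and differences change by 0.4 kcal/mol; eight in ten differences change by no more than 1.4 kcal/mol; of 159 pairs with a lower member at B3LYP-D3(BJ)/def2-SVP, that member is still the lower at ωB97M-V/def2-TZVP in 123, the other one in none, and the call is too close in 36; this pair was itself counted for the class.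

For a pair of the class that was not counted, no correction is applied: the difference at B3LYP-D3(BJ)/def2-SVP is taken over at ωB97M-V/def2-TZVP, and eight times out of ten that misses by 1.4 kcal/mol or less; in 123 of the 159 ranked pairs the lower member stays the same; one reaction energy alone shifts by 5.8 kcal/mol in the median, at least double the 0.4 kcal/mol of a difference; agreement between the two settings is counted; the accuracy of either level is a separate matter.

The rule holds exactly here: the difference is the same to the tenth at both settings; at B3LYP-D3(BJ)/def2-SVP as at ωB97M-V/def2-TZVP, the lower reaction energy belongs to the acetyl(methyl)amino member.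

How often such an estimate holds was counted on some computed cases of the class; for further cases it may hold less often.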